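Start with what is drawn: `Br[C:1]([CH:9]=[CH2:3])=[CH2:6].CC/[CH:2]=[N:4]/C>>CC[C@H:2]1[CH2:3][CH:9]=[C:1](Br)[CH2:6][N:4]1C`. You have a diene with C3 and C6 at its ends and C9 and C1 inside, and an imine with an ethyl group on C2 and a methyl group on N4. Bromine sits on C1. C3-C2 forms, C6-N4 forms, and the product ring has six atoms. Now put an acetyl group on C1 in place of the bromine, and the diene becomes `[CH2:3]=[CH:9][C:1](=[CH2:6])C(C)=O`. The imine stays as it was. Where does the change sit? On C1, which takes no new bond itself but stands next to C6, which does.

What would you expect from the structures alone? The forecaster reasoned that the imine would be a fairly unreactive partner. It reasoned that the reaction would go best with a diene made poor in electrons. It thought the acetyl group would pull density out of the whole diene and lower its accepting orbital. It expected a strong interaction between N4 and C6. It judged that bromine would withdraw by induction and give some density back. It thought the bromo diene would stay roughly neutral. The forecaster concluded that the acetyl member would have the lower barrier, and it guessed a size for the gap.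

Here is the convention for the energies: the level is ωB97M-V/def2-TZVP//B3LYP-D3(BJ)/def2-SVP in the gas phase, the energies are given in electronic energy and a barrier is counted from the separated molecules, unless something else is named. The blind forecast that the acetyl member would have the lower barrier holds: the barrier in electronic energy above the separated molecules at ωB97M-V/def2-TZVP//B3LYP-D3(BJ)/def2-SVP in the gas phase for the bromo member, 23.5 kcal/mol, is higher than that for the acetyl member, 15.2 kcal/mol. As to the size of the gap, the blind forecast of 3.0 kcal/mol for the gap by which the acetyl member would lie below the other, both barriers taken in electronic energy above the separated molecules at ωB97M-V/def2-TZVP//B3LYP-D3(BJ)/def2-SVP in the gas phase, came out 5.3 kcal/mol too small. What does the swap on C1 do to the barrier? The barrier in electronic energy above the separated molecules at ωB97M-V/def2-TZVP//B3LYP-D3(BJ)/def2-SVP in the gas phase of the acetyl member lies 8.3 kcal/mol below that of the bromo member.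

Now open the two transition states, with one convention in hand: bond orders are Wiberg bond orders in the IAO basis and charges are IAO charges, at B3LYP-D3(BJ)/def2-SVP. Take C6-N4, the bond at the atom next to the change. How long is it in each member? C6-N4 at the transition state of the bromo member, 1.89 Å, is longer than that bond at the transition state of the acetyl member, 1.85 Å. And at the other end of the diene? C3-C2 at the transition state of the acetyl member, 2.82 Å, is longer than that bond at the transition state of the bromo member, 2.56 Å. Within each member, how do the two bonds compare? At the transition state of the bromo member, C6-N4 is further along than C3-C2, and at the transition state of the acetyl member, C6-N4 is further along than C3-C2. Where on the path do you stand? The transition state is early in both members.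

Now the charges on two reacting atoms, N4 and C3. The charge on N4 at the transition state of the bromo member, -0.19 e, is more negative than that at the transition state of the acetyl member, -0.16 e, while the charge on C3 at the transition state of the bromo member, -0.33 e, and that at the transition state of the acetyl member, -0.34 e, are about the same.

Where does the step end? The reaction energy in electronic energy between the separate, relaxed molecules of the two sides at ωB97M-V/def2-TZVP//B3LYP-D3(BJ)/def2-SVP in the gas phase for the acetyl member, -37.5 kcal/mol, is lower than that for the bromo member, -34.1 kcal/mol. For the barriers again, the barrier in electronic energy above the separated molecules at B3LYP-D3(BJ)/def2-SVP in the gas phase for the bromo member, 17.6 kcal/mol, is higher than that for the acetyl member, 9.6 kcal/mol.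

Does the C3-C2 distance at the transition state go along with the barrier?

In this pair the lower barrier in electronic energy above the separated molecules at ωB97M-V/def2-TZVP//B3LYP-D3(BJ)/def2-SVP in the gas phase goes with the longer C3-C2 distance at the transition state.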